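Student: What happens at the atoms of this step, and what can I carry over to a further step of its kind?

Tutor: Look at the groups on the reacting atoms as drawn: `C=C/[CH:5]=[N+:2](\C)[CH2-:4].CO[CH:9]=[CH2:6]>>C=C[C@@H:5]1[N:2](C)[CH2:4][CH2:6][C@H:9]1OC`. As drawn, from left to right, this step is a 1,3-dipolar cycloaddition of an azomethine ylide to an alkene.

Take the ylide on the left. C5 carries a hydrogen and a vinyl group and is drawn with a double bond to N2. N2 carries a methyl group and the formal positive charge. C4 is a methylene end with the formal negative charge, and it is joined to N2 by a single bond. The alkene is methyl vinyl ether: C9 carries a hydrogen and the methoxy group, and C6 is a methylene end, with a double bond C9-C6.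

On the right stands one neutral molecule, a pyrrolidine whose ring has five atoms, with the methyl group on its nitrogen. C5-C9 forms between the carbon with the vinyl group and the carbon with the methoxy group. C4-C6 forms between the two methylene ends. C5-N2 drops to a single bond, and C9-C6 drops to a single bond. The formal charges of the ylide are gone. C5 and C9 are neighbours in the ring, and the product is drawn with a defined configuration at each of them.

Only the level of the energy changes: the geometries are those of B3LYP-D3(BJ)/def2-SVP; a reaction energy is the difference between the separate, relaxed molecules of the two sides; the energies are electronic, in the gas phase. For this step the calculation gives a reaction energy of -59.9 kcal/mol at M06-2X/def2-TZVP and of -65.9 kcal/mol at ωB97M-V/def2-TZVP; the shift is -6.0 kcal/mol. Within the class, over 449 counted steps, the shift has a median of -4.5 kcal/mol, eight of ten from -5.3 kcal/mol to -3.6 kcal/mol; this step is among those counted and lies under that span. With a further step of this class in hand, take 4.5 kcal/mol off its reaction energy at M06-2X/def2-TZVP to estimate the one at ωB97M-V/def2-TZVP; the margin is 0.9 kcal/mol, that span's farthest reach from its median; it is the shift's spread that the margin measures: how near either level comes to the true value is another matter. Applied to this step, the rule turns -59.9 kcal/mol into -64.4 kcal/mol (less 4.5 kcal/mol), where ωB97M-V/def2-TZVP gives -65.9 kcal/mol, a gap of 1.5 kcal/mol, outside the margin.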